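Watch four bonds in `c1ccc([C:3]2=[CH:8][CH:2]=[CH:10][CH2:5][CH2:9]2)nc1.Cl[C:13]#[CH:12]>>c1ccc(-[c:3]2[cH:9][cH:5][cH:10][cH:2][cH:8]2)nc1.Cl[CH:13]=[CH2:12]`: H5-C12 and H9-C13 form, H5-C5 and C9-H9 break. The step drawn here, read from left to right, is a transfer of two hydrogens from a cyclohexadiene to an alkyne, drawn as one step. Partner A is `[CH:2]1=[CH:10][CH2:5][CH2:9][C:3](c2ccccn2)=[CH:8]1`, which bears H9, C2, C3, C5, H5, C8, C9 and C10, and partner B is `[CH:12]#[C:13]Cl`, which bears C12 and C13.

What can you read off the drawing? C5 and C9 are neighbours in the six-membered ring of partner A, and each carries one of the two hydrogens that leave. C9 is bonded to C3, the ring carbon that bears the pyridine ring. On the other side, C13 carries the chlorine and C12 carries a hydrogen, and the triple bond C12-C13 ends as a double bond. The six-membered ring of partner A ends as a benzene ring joined to the pyridine ring.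

What do you want to know, then? Do both hydrogens travel in one event, or does one leave ahead of the other? Which partner gives electrons? How high is the climb, and where does it end?

Take the geometry of the saddle point. It shows 1.55 Å for H5-C12 and 1.53 Å for H9-C13 and 1.24 Å for H5-C5 and 1.22 Å for C9-H9 at the transition state. Now compare a departing hydrogen with an arriving one: H5-C5 at the transition state, 1.24 Å, is shorter than H9-C13, 1.53 Å.

How far has each bond come? By bond order is meant the Wiberg bond order in the IAO basis, by charge the IAO charge, at B3LYP-D3(BJ)/def2-SVP. On average the four forming and breaking bonds stand at 31% of their change in bond order at the transition state, and this is an early transition state. And each hydrogen, taken on its own? H5-C5 and H5-C12 are about equally far along at the transition state, and C9-H9 and H9-C13 are about equally far along at the transition state. What about the two pairs of bonds? Along the path H5-C12 and H9-C13 change together, and along the path H5-C5 and C9-H9 change together. The path runs in one stage, with a synchronicity of 0.97 at the transition state.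

Which way does charge go? Partner A has given up 0.13 e of charge at the transition state, and partner B has taken up 0.13 e of charge at the transition state.

Now the energies. Unless something else is named, an energy here is a free energy (low modes after Grimme, 1 M) at ωB97M-V/def2-TZVP on geometries from B3LYP-D3(BJ)/def2-SVP in the gas phase and a barrier is counted from the complex of the two partners. How high is the climb? The calculation gives a barrier of 34.1 kcal/mol at ωB97M-V/def2-TZVP//B3LYP-D3(BJ)/def2-SVP in the gas phase, in free energy (low modes after Grimme, 1 M), above the complex of the two partners. What does it cost to bend each partner into shape? The electronic distortion energy of partner A at B3LYP-D3(BJ)/def2-SVP in the gas phase, 20.3 kcal/mol, is larger than that of partner B, 15.3 kcal/mol.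

And where does the step end? The path closes with a reaction energy of -56.6 kcal/mol at ωB97M-V/def2-TZVP//B3LYP-D3(BJ)/def2-SVP in the gas phase, in free energy (low modes after Grimme, 1 M), between the minima at the two ends of the path.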